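At the reactant end of the path every bond stands as drawn on the left of this reaction: `C1CC[CH:4]=[N+:8]([O-:6])C1.CCOC[C:1]#[CH:5]>>CCOC[C:1]1=[CH:5][O:6][N:8]2CCCC[C@@H:4]21`. The step drawn here, read from left to right, is a 1,3-dipolar cycloaddition of a nitrone to an alkyne.

Start with the left side. In the first molecule, C4 and N8 share a double bond inside a six-membered ring. N8 carries a positive formal charge, and O6, bonded to N8 alone, carries a negative one. C4 bears one hydrogen. The second molecule holds the triple bond C1-C5. C5 bears a hydrogen. C1 bears a methylene group, and that group carries an ethoxy group.

Now the right side. Two bonds form: C4-C1 and O6-C5. They close a five-membered ring of C1, C5, O6, N8 and C4, and this ring shares the bond C4-N8 with the six-membered ring. C4-N8 drops to a single bond. C1-C5 is drawn there as a double bond, and O6 stays bonded to N8. Neither N8 nor O6 carries a formal charge on the right.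

The drawn structures settle which atoms end up joined. What they leave open is the path between the two sides: where its highest point stands, how high that is, and how the two new bonds share the way.

Energies and bond orders need a convention first. Energies are given in electronic energy at B3LYP-D3(BJ)/def2-SVP in the gas phase and a barrier is counted from the complex of the two partners, unless something else is named. The charges are IAO charges and the bond orders are of Wiberg's kind, in the IAO basis.

Where does the transition state lie? The transition state is reached at 44% of the stretch of the path in which the bonds change.

How far have the two new bonds come at that point? The two forming bonds have made 31% of their change in bond order at the transition state, on average: by that measure (under 40% early, over 60% late) it is early; where it lies on the way, in per cent of the stretch, is another measure. C4-C1 and O6-C5 are about equally far along at the transition state.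

How high does the path climb to reach it? The climb comes out as a 13.2 kcal/mol barrier above the complex of the two partners, in electronic energy at B3LYP-D3(BJ)/def2-SVP in the gas phase. Beside it stands a 16.4 kcal/mol barrier above the complex of the two partners, in electronic energy at ωB97M-V/def2-TZVP//B3LYP-D3(BJ)/def2-SVP in the gas phase.

Now look at the pairs C4 with C1 and O6 with C5 beyond the transition state: the point at 50% of the stretch of the path in which the bonds change has an electronic energy at B3LYP-D3(BJ)/def2-SVP in the gas phase of 12.7 kcal/mol above the complex of the two partners, with 2.19 Å for C4-C1 (bond order 0.38), 1.99 Å for O6-C5 (0.42).

Do C4-C1 and O6-C5 change together or one after the other? Along the path C4-C1 and O6-C5 change together. C4-C1 has made half of its change by 57% of the stretch of the path in which the bonds change, and O6-C5 has made half of its change by 58% of that stretch.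

The same four atoms, C4, C1, O6 and C5, stand once more in view: the point at 97% of the stretch of the path in which the bonds change has an electronic energy at B3LYP-D3(BJ)/def2-SVP in the gas phase of 26.4 kcal/mol below the complex of the two partners, with 1.65 Å for C4-C1 (bond order 0.91), 1.45 Å for O6-C5 (0.98). The path goes on beyond the point at 97% of that stretch: the energy there is still 13.5 kcal/mol above the minimum at the product end of the path. The step as drawn comes to a -39.9 kcal/mol reaction energy between the minima at the two ends of the path, in electronic energy at B3LYP-D3(BJ)/def2-SVP in the gas phase.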